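I begin with the ring of atoms in which the bonds change. At the saddle point the reacting atoms form a ring of five atoms, and I write the step out to name them: `[CH2:2]=[S+:1][O-:9].FC(F)(F)[C:6]#[CH:8]>>FC(F)(F)[C:6]1=[CH:8][O:9][S:1][CH2:2]1`. They are S1, C2, C6, C8 and O9.

As drawn, from left to right, this step is a 1,3-dipolar cycloaddition of a sulfine (a thiocarbonyl oxide) to an alkyne.

I read the left side. S1 carries a positive formal charge and O9 a negative one. C2 is a methylene end, doubly bonded to S1. The alkyne is C6 and C8, with the trifluoromethyl group on C6 and a hydrogen on C8. Now the right side. C2-C6 is a new bond. O9-C8 is a new bond. Two bonds form, and the ring closes through S1. C2-S1 drops to a single bond. C6-C8 is a triple bond on the left and a double bond on the right.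

That settles the structures. The saddle point and the minima on both sides come from one optimisation at B3LYP-D3(BJ)/def2-SVP. Every other level I use is a single-point calculation on those structures. So I have two questions. How high is the barrier at each level? And how large is the reaction energy at each level?

I fix the convention now: energies are given in electronic energy at B3LYP-D3(BJ)/def2-SVP in the gas phase, unless something else is named, and a barrier is counted from the separated molecules. The optimisation's own level comes to a 7.9 kcal/mol barrier in electronic energy above the separated molecules at B3LYP-D3(BJ)/def2-SVP in the gas phase. For the whole step it has a reaction energy in electronic energy between the separate, relaxed molecules of the two sides at B3LYP-D3(BJ)/def2-SVP in the gas phase that comes to -73.8 kcal/mol.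

I go through the others one functional after another. I start with the level that keeps the basis set of the optimisation. The calculation there has a 13.7 kcal/mol barrier in electronic energy above the separated molecules at B3LYP/def2-SVP//B3LYP-D3(BJ)/def2-SVP in the gas phase. Beside it stands a reaction energy in electronic energy between the separate, relaxed molecules of the two sides at B3LYP/def2-SVP//B3LYP-D3(BJ)/def2-SVP in the gas phase that comes to -68.6 kcal/mol. I note the shift: going from B3LYP-D3(BJ)/def2-SVP to B3LYP/def2-SVP//B3LYP-D3(BJ)/def2-SVP, in electronic energy in the gas phase, raises the barrier, counted from the separated molecules, by 5.8 kcal/mol.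

Now I change both the functional and the basis set. I get a 10.7 kcal/mol barrier in electronic energy above the separated molecules at M06-2X/6-31G(d)//B3LYP-D3(BJ)/def2-SVP in the gas phase. The two sides stand at a reaction energy in electronic energy between the separate, relaxed molecules of the two sides at M06-2X/6-31G(d)//B3LYP-D3(BJ)/def2-SVP in the gas phase that comes to -77.6 kcal/mol. Again the shift: going from B3LYP-D3(BJ)/def2-SVP to M06-2X/6-31G(d)//B3LYP-D3(BJ)/def2-SVP, in electronic energy in the gas phase, raises the barrier, counted from the separated molecules, by 2.8 kcal/mol.

Then I keep that functional and change only the basis set. The computed value is a 17.7 kcal/mol barrier in electronic energy above the separated molecules at M06-2X/def2-TZVP//B3LYP-D3(BJ)/def2-SVP in the gas phase. With it comes a reaction energy in electronic energy between the separate, relaxed molecules of the two sides at M06-2X/def2-TZVP//B3LYP-D3(BJ)/def2-SVP in the gas phase that comes to -60.9 kcal/mol. In the same terms, going from B3LYP-D3(BJ)/def2-SVP to M06-2X/def2-TZVP//B3LYP-D3(BJ)/def2-SVP, in electronic energy in the gas phase, raises the barrier, counted from the separated molecules, by 9.7 kcal/mol.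

Two levels remain, and both keep the basis set of that last one. The next functional brings a 14.3 kcal/mol barrier in electronic energy above the separated molecules at PBE0-D3(BJ)/def2-TZVP//B3LYP-D3(BJ)/def2-SVP in the gas phase. For the step I write down a reaction energy in electronic energy between the separate, relaxed molecules of the two sides at PBE0-D3(BJ)/def2-TZVP//B3LYP-D3(BJ)/def2-SVP in the gas phase that comes to -63.5 kcal/mol. I record the shift too: going from B3LYP-D3(BJ)/def2-SVP to PBE0-D3(BJ)/def2-TZVP//B3LYP-D3(BJ)/def2-SVP, in electronic energy in the gas phase, raises the barrier, counted from the separated molecules, by 6.4 kcal/mol.

One functional is left. Here I have a 20.2 kcal/mol barrier in electronic energy above the separated molecules at ωB97X-D/def2-TZVP//B3LYP-D3(BJ)/def2-SVP in the gas phase. The step itself shows a reaction energy in electronic energy between the separate, relaxed molecules of the two sides at ωB97X-D/def2-TZVP//B3LYP-D3(BJ)/def2-SVP in the gas phase that comes to -58.7 kcal/mol. I close the list with its shift: going from B3LYP-D3(BJ)/def2-SVP to ωB97X-D/def2-TZVP//B3LYP-D3(BJ)/def2-SVP, in electronic energy in the gas phase, raises the barrier, counted from the separated molecules, by 12.3 kcal/mol.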